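From `N#CC[N:8]=[N+:1]=[N-:6].C[C:7]#[CH:4]>>C[c:7]1[n:6][n:1][n:8](CC#N)[cH:4]1`, the bonds to make are N8-C4 and N6-C7; the bonds that give up order while their atoms stay joined are C4-C7 and N1-N6. The step drawn here, read from left to right, is a 1,3-dipolar cycloaddition of an azide to an alkyne.

Now the partners, one at a time. The azide is `N#CC[N:8]=[N+:1]=[N-:6]`: a chain of three nitrogens running N8, N1, N6, with the formal positive charge on N1 and the formal negative charge on N6. N8 is the substituted end of that chain. It bears a methylene carbon, and that methylene carbon bears the cyano group, which is drawn unchanged on both sides of the arrow. N6 is the bare end and is bonded to N1 alone. The alkyne is `C[C:7]#[CH:4]`, which is propyne. C7 bears the methyl group, C4 bears one hydrogen, and the two carbons are joined by the triple bond as drawn.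

Next, the pairing of the ends, as drawn. N8, the nitrogen with the substituent, bonds to C4, the carbon with the hydrogen. N6, the bare nitrogen, bonds to C7, the carbon with the methyl group.

The product is `C[c:7]1[n:6][n:1][n:8](CC#N)[cH:4]1`. What is new in it is a five-membered triazole ring made of N8, N1, N6, C7 and C4, closed by the two new bonds. In that ring N8 bears the cyanomethyl group, C7 the methyl group and C4 its hydrogen, and the formal charges of the azide are gone.

Gas phase, electronic energies, barriers from the separated molecules; the geometries come from B3LYP-D3(BJ)/def2-SVP. At B3LYP-D3(BJ)/def2-SVP this step's barrier is 14.1 kcal/mol, at B3LYP-D3(BJ)/def2-TZVP 17.5 kcal/mol: a move by +3.4 kcal/mol. Over 125 steps of the class, computed alike, that change has a median of +3.6 kcal/mol; its middle eight tenths run from +3.0 kcal/mol to +4.8 kcal/mol: this step lies inside that span. In eight of ten or more of these steps the class's median, added to the barrier at B3LYP-D3(BJ)/def2-SVP, gave the barrier at B3LYP-D3(BJ)/def2-TZVP to within 1.2 kcal/mol: on a next step of the class computed alike allow for that much. Tried on this step: 17.7 kcal/mol expected, 17.5 kcal/mol found at B3LYP-D3(BJ)/def2-TZVP: off by 0.2 kcal/mol, inside the allowance.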